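`CO[C:2]([O:5][CH2:9][C:6](c1cccc(F)c1)=[CH2:8])=[S:3]>>CO[C:2](=[O:5])[S:3][CH2:8][C:6](c1cccc(F)c1)=[CH2:9]`

`CO[C:2]([O:5][CH2:9][C:6](c1ccccc1Cl)=[CH2:8])=[S:3]>>CO[C:2](=[O:5])[S:3][CH2:8][C:6](c1ccccc1Cl)=[CH2:9]`

The pair shown is made of two reactions of a single class: from left to right as drawn, a [3,3] rearrangement of an O-allylic thiono compound to the S-allylic thiolo compound, drawn as one step each time.

Both reactions are built on one framework: C2 carries a methoxy group and is bonded to S3 and O5, while C6 is bonded to the two methylene carbons C8 and C9 and to an aryl ring. On the left-hand side, in the 3-fluorophenyl member as in the 2-chlorophenyl member, S3 is the terminal atom of a double bond to C2, O5 links C2 to C9, and C8 is a terminal methylene carbon doubly bonded to C6. As drawn, the right-hand side has a new bond, S3-C8, and O5-C9 is gone. C2-O5 rises to a double bond and S3-C2 drops to a single bond. In the allylic part, C9-C6 rises to a double bond and C6-C8 drops to a single bond. Sulfur thus links C2 to C8 on the right-hand side, and C9 is the terminal methylene carbon there. The one group changed is the aryl ring on C6, 3-fluorophenyl in one member and 2-chlorophenyl in the other. It sits on C6 on both sides, and C6 is itself an atom whose bonds change. Each halogen stands out on that ring: in the 2-chlorophenyl member, chlorine is on the ring carbon next to the one bonded to C6; in the 3-fluorophenyl member, fluorine is one ring carbon beyond that position.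

The four reaction energies are electronic energies, computed at B3LYP-D3(BJ)/def2-SVP; which member has the lower, that is the more negative, reaction energy is said only for differences above 1.0 kcal/mol; in the solvent model no structure is relaxed again: reactants and products stand as optimised in the gas phase; one definition serves both members: right-hand side less left-hand side, taken between the reactant and the product, each at its lowest located minimum.

Taken in the gas phase, the reaction energy is -15.1 kcal/mol in the 3-fluorophenyl member's case and -16.8 kcal/mol in the 2-chlorophenyl member's: the 2-chlorophenyl member is lower in reaction energy by 1.7 kcal/mol.

In a conductor-like polarizable continuum model of toluene the reaction energy of the 3-fluorophenyl member is -14.8 kcal/mol and that of the 2-chlorophenyl member -16.4 kcal/mol: the 2-chlorophenyl member is lower in reaction energy by 1.6 kcal/mol.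

On paper, the 2-chlorophenyl member's reaction forwards and the 3-fluorophenyl member's backwards add up to an exchange, whose energy is the 2-chlorophenyl member's reaction energy less the 3-fluorophenyl member's.

The 3-fluorophenyl member's reaction energy shifts by +0.3 kcal/mol between the gas phase and the conductor-like model of toluene; the 2-chlorophenyl member's shifts by +0.4 kcal/mol; the difference was -1.7 kcal/mol and becomes -1.6 kcal/mol: a change of 0.1 kcal/mol.

For this class the count runs over 143 pairs, which draw on 121 reactions: a reaction energy shifts by 0.2 kcal/mol in the median, a difference by 0.2 kcal/mol (sizes only); eight in ten differences change by 0.3 kcal/mol at most; a lower member is named in the gas phase in 64 pairs; in the conductor-like model of toluene that member stays lower in 57, gives way in none, and the call is too close in 7; this pair is part of that count.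

In the case of one more pair from this class, the difference in the gas phase is kept as the estimate in the conductor-like model of toluene, with 0.3 kcal/mol either way covering eight cases out of ten; in 57 of the 64 ranked pairs the lower member stays the same; single reaction energies are shifted no more than differences in this class: 0.2 kcal/mol against 0.2 kcal/mol in the median; agreement between the two settings is counted; the accuracy of the continuum model is a separate matter.

This pair's own difference changes by 0.1 kcal/mol between the two settings, within the rule's 0.3 kcal/mol; in the gas phase as in the conductor-like model of toluene, the lower reaction energy belongs to the 2-chlorophenyl member.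

How often such an estimate holds was counted on some computed cases of the class; for further cases it may hold less often.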